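Which bonds have to be made and broken? Read them off the step: `C=C[N:3]=[N+:8]=[N-:4].COC(=O)C[C:6]#[CH:7]>>C=C[n:3]1[n:8][n:4][cH:7][c:6]1CC(=O)OC`. N3-C6 forms and N4-C7 forms, and the drawing shows no bond that breaks. N3 carries the vinyl group, N8 stands between N3 and N4, C6 carries the methylene group with the ester on it, and C7 carries a hydrogen. So what closes? A five-membered ring of N3, N8, N4, C7 and C6. The step drawn here, read from left to right, is a 1,3-dipolar cycloaddition of an azide to an alkyne.

The saddle point and the minima on both sides were optimised at B3LYP-D3(BJ)/def2-SVP, and every other level you meet today is a single point on those geometries. What do you want to ask of them? How high is the barrier for this step? And how far does that number differ from one level to the next? Here the level is B3LYP-D3(BJ)/def2-SVP in the gas phase, energies are told in electronic energy and a barrier is measured from the separated molecules, save where something else is named.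

Take the shifts before the barriers themselves, one level at a time. Start with the name that sits beside the geometry's own: set against B3LYP-D3(BJ)/def2-SVP, B3LYP/6-31G(d)//B3LYP-D3(BJ)/def2-SVP raises the barrier, counted from the separated molecules, by 5.0 kcal/mol; both barriers are in electronic energy in the gas phase. Now a second name: set against B3LYP-D3(BJ)/def2-SVP, PBE0-D3(BJ)/def2-SVP//B3LYP-D3(BJ)/def2-SVP moves the barrier, counted from the separated molecules, by 0.2 kcal/mol: the two values count as about the same; both barriers are in electronic energy in the gas phase. A third name comes next: set against B3LYP-D3(BJ)/def2-SVP, ωB97X-D/def2-SVP//B3LYP-D3(BJ)/def2-SVP raises the barrier, counted from the separated molecules, by 4.8 kcal/mol; both barriers are in electronic energy in the gas phase. Last, you have one name with two basis sets. With the one basis set, set against B3LYP-D3(BJ)/def2-SVP, M06-2X/6-31G(d)//B3LYP-D3(BJ)/def2-SVP raises the barrier, counted from the separated molecules, by 4.6 kcal/mol; both barriers are in electronic energy in the gas phase. With the other, set against B3LYP-D3(BJ)/def2-SVP, M06-2X/6-311+G(d,p)//B3LYP-D3(BJ)/def2-SVP raises the barrier, counted from the separated molecules, by 7.1 kcal/mol; both barriers are in electronic energy in the gas phase.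

So how high is the barrier at each level? Begin at home, where the calculation gives a barrier of 11.3 kcal/mol in electronic energy above the separated molecules at B3LYP-D3(BJ)/def2-SVP in the gas phase. In the same order, you then read a barrier of 16.3 kcal/mol in electronic energy above the separated molecules at B3LYP/6-31G(d)//B3LYP-D3(BJ)/def2-SVP in the gas phase. Next stands a barrier of 11.5 kcal/mol in electronic energy above the separated molecules at PBE0-D3(BJ)/def2-SVP//B3LYP-D3(BJ)/def2-SVP in the gas phase. After that comes a barrier of 16.1 kcal/mol in electronic energy above the separated molecules at ωB97X-D/def2-SVP//B3LYP-D3(BJ)/def2-SVP in the gas phase. The pair with one name opens with a barrier of 15.9 kcal/mol in electronic energy above the separated molecules at M06-2X/6-31G(d)//B3LYP-D3(BJ)/def2-SVP in the gas phase. Its partner carries a barrier of 18.4 kcal/mol in electronic energy above the separated molecules at M06-2X/6-311+G(d,p)//B3LYP-D3(BJ)/def2-SVP in the gas phase.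

And what lies between the two sides of the step? Go through the levels once more, and at home you find a -73.6 kcal/mol reaction energy in electronic energy between the separate, relaxed molecules of the two sides at B3LYP-D3(BJ)/def2-SVP in the gas phase. Next you read a -69.4 kcal/mol reaction energy in electronic energy between the separate, relaxed molecules of the two sides at B3LYP/6-31G(d)//B3LYP-D3(BJ)/def2-SVP in the gas phase. Then comes a -82.5 kcal/mol reaction energy in electronic energy between the separate, relaxed molecules of the two sides at PBE0-D3(BJ)/def2-SVP//B3LYP-D3(BJ)/def2-SVP in the gas phase. After it stands a -79.8 kcal/mol reaction energy in electronic energy between the separate, relaxed molecules of the two sides at ωB97X-D/def2-SVP//B3LYP-D3(BJ)/def2-SVP in the gas phase. The pair opens with a -78.6 kcal/mol reaction energy in electronic energy between the separate, relaxed molecules of the two sides at M06-2X/6-31G(d)//B3LYP-D3(BJ)/def2-SVP in the gas phase. Its partner carries a -72.3 kcal/mol reaction energy in electronic energy between the separate, relaxed molecules of the two sides at M06-2X/6-311+G(d,p)//B3LYP-D3(BJ)/def2-SVP in the gas phase.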